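On seeing `[H]/N=[C:9](/C)[CH:1](N)[CH:8](C)[OH:7]`, the forecaster thought of a four-centre fragmentation. The drawn structures say this much. In the reactant, C9 is the imine carbon and is bonded to C1, C1 bears the amino group and is bonded to C8, and C8 bears a methyl group and the hydroxyl oxygen O7. On the product side stand two molecules, `C/[CH:8]=[CH:1]/N` and `[H]/N=[C:9](/C)[OH:7]`. Between the two pictures C9-O7 forms, C1-C9 breaks, C8-O7 breaks, and C1-C8 rises to a double bond. The four reacting atoms make a ring of four at the saddle point.

The forecaster reasoned that a four-membered arrangement of this kind is electronically disfavoured, so the barrier should be high. It reasoned further that the substituents would soften the cost. The amino group on C1 was thought to act as a donor that would feed electron density toward C8 as that carbon gave up its oxygen. The forecaster judged that the methyl group on C8 would help in the same sense. The imine carbon C9 was expected to be a willing acceptor for the arriving oxygen. From this the forecaster concluded that the barrier should be tolerable for a reaction of this type. For the geometry, the forecaster pictured a new carbon-oxygen bond at C9 that would be only partly made. It expected the carbon-carbon bond from C1 to C9 to be stretched but not gone. The forecaster assumed that the two sides would lie close in energy, so the transition state should be central.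

The saddle point and the energies are the RGD1 data set's: electronic energies at B3LYP-D3/TZVP in the gas phase, each side as the set optimised it, each molecule on its own. The set assigned the saddle point to this reaction with a trained classifier and reports no path followed from it at a DFT level. Bond orders (Wiberg, IAO basis) and IAO charges are ours, at B3LYP-D3(BJ)/def2-SVP on the set's geometries.

The geometry comes before the energies. Around the ring of four atoms the calculation gives 1.69 Å for C9-O7 and 1.81 Å for C1-C9 and 1.97 Å for C8-O7 at the transition state. The bond orders describe the same picture: the calculation gives a bond order of 0.58 for C9-O7 and a bond order of 0.59 for C1-C9. For the two bonds that break: the bond order of C1-C9 at the transition state, 0.59, is larger than that of C8-O7, 0.38. The bond between the two carbons of the new alkene shows a bond order of 1.22 for C1-C8 at the transition state. On how far each bond has come: C9-O7 has made 55% of its change in bond order, and C1-C9 has made 39% of its change in bond order. For the carbon-oxygen bond at C8, C8-O7 has made 61% of its change in bond order. Put against each other, at the transition state, C1-C9 is less advanced than C8-O7. Over the whole set, on average the three forming and breaking bonds stand at 52% of their change in bond order at the transition state, and the calculation gives a synchronicity of 0.88 at the transition state.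

The charges tell how the ring is polarised. The calculation puts -0.57 e on O7 at the transition state and 0.30 e on C9. The two carbons of the new alkene carry -0.08 e on C1 and 0.07 e on C8.

Now the energies. The calculation gives a barrier above the reactant that comes to 72.2 kcal/mol. Between the two sides it finds a 5.1 kcal/mol reaction energy. At this level it puts the separate products further uphill from the reactant than the forecaster assumed. For the way back it gives a reverse barrier of 67.1 kcal/mol above the separate products.

That leaves the four items to set against these numbers. On the new carbon-oxygen bond: the blind forecast of 1.85 Å for C9-O7 at the transition state came out 0.16 Å too long. On the breaking carbon-carbon bond: the forecast of 2.05 Å for C1-C9 came out 0.24 Å too long. On the position of the saddle point: the blind forecast that the transition state would be central holds: the transition state is central. On the height of the climb: the blind forecast of 42.0 kcal/mol for the barrier came out 30.2 kcal/mol too low.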